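Bonds to make and break in `COc1ccc(CC[S@@H+:1][SiH2-:5])cc1>>COc1ccc(CC[S:1][SiH3:5])cc1`: Si5-H1 forms and S1-H1 breaks.

The step drawn here, read from left to right, is a shift of a hydrogen from sulfur to silicon in the Lewis adduct of a silylene with a single thiol molecule, the second half of the insertion into the S-H bond, computed in the gas phase.

Reading the drawing: H1 is on S1 on the left and on Si5 on the right, and S1 and Si5 are bonded on both sides. On the left S1 carries a formal plus charge and Si5 a formal minus charge; on the right both are neutral. Besides H1, S1 holds a two-carbon chain ending in a benzene ring with a methoxy group para to the chain. Si5 has two further hydrogens on both sides. Neither the chain nor the ring takes part in a drawn bond change. So H1 moves between two neighbouring atoms that stay bonded to each other.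

Open points for me: how stretched is S1-H1 at the saddle point, and how close has H1 come to Si5? Where between reactant and product does the saddle point lie? Where does the charge go as the formal charges vanish? How high is the climb, and where does the step end?

Distances to begin with. The two reference values are an S1-H1 distance of 1.35 Å at the reactant end of the path and an Si5-H1 distance of 1.49 Å at the product end of the path. Between those ends, the optimised structure has Si5-H1 at 1.64 Å and S1-H1 at 1.66 Å at the transition state.

Progress comes next. A note for later: by bond order is meant the Wiberg bond order in the IAO basis, by charge the IAO charge, at B3LYP-D3(BJ)/def2-SVP. Which of the two bonds has come further? Si5-H1 has covered 60% of the way to its product bond order at the transition state, and S1-H1 has covered 61% of the way to its product bond order. S1-H1 and Si5-H1 are about equally far along at the transition state. The values behind this are Si5-H1 with a bond order of 0.56 at the transition state and S1-H1 with a bond order of 0.40. The link that H1 bridges shows Si5-S1 with a bond order of 0.77.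

Now the position on the path. The two forming and breaking bonds have made 60% of their change in bond order on average, and the saddle point is late. As for its shape, the path runs in one stage.

Then the charge. The three reacting atoms carry -0.06 e on Si5 at the reactant end of the path, 0.21 e on S1 and 0.08 e on H1. Beside those stand 0.19 e on Si5 at the transition state, -0.06 e on S1 and 0.06 e on H1.

Last, the energy. For the record, what follows is electronic energy at PBE0-D3(BJ)/def2-TZVP on geometries from B3LYP-D3(BJ)/def2-SVP in the gas phase, with each barrier counted from the minimum at the reactant end of the path, wherever nothing else is named. The calculation puts the climb at a 14.8 kcal/mol barrier above the minimum at the reactant end of the path, in electronic energy at PBE0-D3(BJ)/def2-TZVP//B3LYP-D3(BJ)/def2-SVP in the gas phase. The end point of the step is a reaction energy that comes to -46.8 kcal/mol between the minima at the two ends of the path, in electronic energy at PBE0-D3(BJ)/def2-TZVP//B3LYP-D3(BJ)/def2-SVP in the gas phase.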